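I start with the two molecules as drawn. In `CC(=O)Oc1cc[n:6]cc1` the ring nitrogen N6 stands between two ring carbons and carries no substituent, and the ester group sits on the ring carbon opposite N6. In `C[C:4](=[O:1])[O:8][OH:3]` C4 bears a methyl group, a double bond to O1 and a single bond to O8. O8 is linked to O3, and O3 carries H3.

The reaction as drawn is `CC(=O)Oc1cc[n:6]cc1.C[C:4](=[O:1])[O:8][OH:3]>>CC(=O)Oc1cc[n+:6]([O-:3])cc1.C[C:4]([OH:1])=[O:8]`.

As drawn, from left to right, this step is an oxidation of a pyridine at nitrogen to its N-oxide by a peracid.

I read the changes off the drawing. N6-O3 forms and H3-O1 forms. O3-H3 breaks and O3-O8 breaks. O8-C4 rises to a double bond, and C4-O1 drops to a single bond. The product ring has a formal plus charge on N6 and a formal minus charge on O3.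

The saddle point and the minima on both sides were optimised at B3LYP-D3(BJ)/def2-SVP. Every other level here is a single point on those structures. How high is the barrier at each level? What is the reaction energy at each? How far does each barrier lie from the value at the geometry's own level?

Read every energy as electronic energy at B3LYP-D3(BJ)/def2-SVP in the gas phase unless the sentence names something else, and every barrier as measured from the separated molecules.

I begin at home, where the saddle point stands at a barrier in electronic energy above the separated molecules at B3LYP-D3(BJ)/def2-SVP in the gas phase that comes to 12.6 kcal/mol. Then I take the pair that shares a functional and differs in basis set. The first of the two has a barrier in electronic energy above the separated molecules at PBE0-D3(BJ)/def2-SVP//B3LYP-D3(BJ)/def2-SVP in the gas phase that comes to 16.0 kcal/mol. Its partner has a barrier in electronic energy above the separated molecules at PBE0-D3(BJ)/def2-TZVP//B3LYP-D3(BJ)/def2-SVP in the gas phase that comes to 17.6 kcal/mol. Two levels remain. One assigns a barrier in electronic energy above the separated molecules at M06-2X/6-31G(d)//B3LYP-D3(BJ)/def2-SVP in the gas phase that comes to 25.4 kcal/mol. The other assigns a barrier in electronic energy above the separated molecules at ωB97X-D/6-311+G(d,p)//B3LYP-D3(BJ)/def2-SVP in the gas phase that comes to 19.5 kcal/mol.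

Now the reaction energies, in the same order. At home the step has a reaction energy of -24.2 kcal/mol in electronic energy between the separate, relaxed molecules of the two sides at B3LYP-D3(BJ)/def2-SVP in the gas phase. The pair gives a reaction energy of -26.0 kcal/mol in electronic energy between the separate, relaxed molecules of the two sides at PBE0-D3(BJ)/def2-SVP//B3LYP-D3(BJ)/def2-SVP in the gas phase and a reaction energy of -24.6 kcal/mol in electronic energy between the separate, relaxed molecules of the two sides at PBE0-D3(BJ)/def2-TZVP//B3LYP-D3(BJ)/def2-SVP in the gas phase. The remaining two give a reaction energy of -19.8 kcal/mol in electronic energy between the separate, relaxed molecules of the two sides at M06-2X/6-31G(d)//B3LYP-D3(BJ)/def2-SVP in the gas phase and a reaction energy of -24.5 kcal/mol in electronic energy between the separate, relaxed molecules of the two sides at ωB97X-D/6-311+G(d,p)//B3LYP-D3(BJ)/def2-SVP in the gas phase.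

Now I set each barrier against home, keeping that order. I take the pair again. In electronic energy in the gas phase, the change from B3LYP-D3(BJ)/def2-SVP to PBE0-D3(BJ)/def2-SVP//B3LYP-D3(BJ)/def2-SVP raises the barrier, counted from the separated molecules, by 3.4 kcal/mol. In electronic energy in the gas phase, the change from B3LYP-D3(BJ)/def2-SVP to PBE0-D3(BJ)/def2-TZVP//B3LYP-D3(BJ)/def2-SVP raises the barrier, counted from the separated molecules, by 5.0 kcal/mol. I finish with the remaining two. In electronic energy in the gas phase, the change from B3LYP-D3(BJ)/def2-SVP to M06-2X/6-31G(d)//B3LYP-D3(BJ)/def2-SVP raises the barrier, counted from the separated molecules, by 12.8 kcal/mol. In electronic energy in the gas phase, the change from B3LYP-D3(BJ)/def2-SVP to ωB97X-D/6-311+G(d,p)//B3LYP-D3(BJ)/def2-SVP raises the barrier, counted from the separated molecules, by 6.9 kcal/mol.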